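The task is to follow the step drawn below from its reactant to its product, and to say which bonds change, where the transition state lies and how high the barrier is.

At the reactant end of the path stands `C[C:6]([CH3:1])=[C:8](C)[CH-:3][N+:9]#[C:10]C1CCC1`. Read from the left, C6 carries two methyl groups, and one of them is C1, which holds H1 among its three hydrogens. C6 is double-bonded to C8, and C8 carries a further methyl group and C3. C3 bears one hydrogen and is bonded to N9, and N9 has a triple bond to C10. The drawing puts the minus sign on C3 and the plus sign on N9. C10 carries the cyclobutyl group. That group holds a ring of four carbons, and the ring takes no part in the drawn bond changes.

The whole step is `C[C:6]([CH3:1])=[C:8](C)[CH-:3][N+:9]#[C:10]C1CCC1>>C[C:6](=[CH2:1])/[C:8](C)=[CH:3]\[N:9]=[CH:10]\C1CCC1`. As drawn, from left to right, this step is a [1,6] shift of hydrogen from a methyl group, cis to the dipole on the far carbon of the vinyl group, to the nitrile carbon of a C-vinyl nitrile ylide, giving a 2-azatriene.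

Throughout, charges are IAO charges and bond orders are Wiberg bond orders in the IAO basis. Setting the two sides against each other gives the bonds that must change. H1-C10 forms and H1-C1 breaks. C1-C6 rises to a double bond, C6-C8 drops to a single bond, C8-C3 rises to a double bond and N9-C10 drops to a double bond. On the product side, C1 is a methylene end on C6, C6 keeps its other methyl group, C8 keeps its methyl group and C3 keeps its one hydrogen. C10 now holds the former H1 beside the cyclobutyl group. C1 and C10 are the two ends of a chain of six atoms that runs through C6, C8, C3 and N9.

From here on, energies are given in electronic energy at B3LYP-D3(BJ)/def2-SVP in the gas phase and a barrier is counted from the minimum at the reactant end of the path, unless something else is named.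

The atom to watch is H1, between C1 and C10. 24% of the way along the stretch of the path in which the bonds change, the electronic energy at B3LYP-D3(BJ)/def2-SVP in the gas phase lies 6.9 kcal/mol above the minimum at the reactant end of the path; H1-C10 measures 1.88 Å (bond order 0.10), H1-C1 measures 1.13 Å (0.84).

Where does the transition state lie? The transition state is reached at 55% of the stretch of the path in which the bonds change.

How far have the bond changes come there? Judged by how far the bond changes have come at the transition state, 41% on average (under 40% early, over 60% late), the transition state is central; the per cent of the stretch says where it lies on the way, which is another measure.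

How high is the transition state? The step has a barrier that comes to 10.5 kcal/mol in electronic energy above the minimum at the reactant end of the path at B3LYP-D3(BJ)/def2-SVP in the gas phase, and beside it stands a barrier that comes to 14.0 kcal/mol in electronic energy above the minimum at the reactant end of the path at ωB97M-V/def2-TZVP//B3LYP-D3(BJ)/def2-SVP in the gas phase.

The path has a single stage.

Past the transition state, the atoms to look at are once more H1, C10 and C1. 99% of the way along the stretch of the path in which the bonds change, the electronic energy at B3LYP-D3(BJ)/def2-SVP in the gas phase lies 5.1 kcal/mol below the minimum at the reactant end of the path; H1-C10 measures 1.11 Å (bond order 0.87), H1-C1 measures 2.02 Å (0.04).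

The point at 99% of that stretch is not the path's end: its energy stands 14.5 kcal/mol above the minimum at the product end of the path.

The step comes with a reaction energy that comes to -19.6 kcal/mol in electronic energy between the minima at the two ends of the path at B3LYP-D3(BJ)/def2-SVP in the gas phase.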